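Which bonds have to be made and broken between the labelled atoms of `C[C:8]#[N+:1][O-:9].[CH2:6]=[S:3]>>C[C:8]1=[N:1][O:9][CH2:6][S:3]1`, and what is each molecule on the two sides?

The step drawn here, read from left to right, is a 1,3-dipolar cycloaddition of a nitrile oxide to a thiocarbonyl group.

C8-S3 and O9-C6 are the two bonds to be made; no bond breaks outright, but C8-N1 drops from a triple to a double bond and S3-C6 drops to a single bond. On the left stand two molecules. The nitrile oxide `C[C:8]#[N+:1][O-:9]` is acetonitrile oxide: C8 carries a methyl group and is triply bonded to N1, which bears the formal positive charge and is joined to O9, which bears the formal negative charge. The thiocarbonyl partner `[CH2:6]=[S:3]` is thioformaldehyde: C6 is a methylene carbon with two hydrogens, doubly bonded to S3, and S3 carries no other group. On the right stands one molecule, `C[C:8]1=[N:1][O:9][CH2:6][S:3]1`, a neutral five-membered ring in the sequence C8, N1, O9, C6, S3, with the methyl group on C8.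

The geometries come from B3LYP-D3(BJ)/def2-SVP and stay the same at both levels; by reaction energy is meant the difference between the separate, relaxed molecules of the two sides; the energies are electronic, in the gas phase.

For this step the calculation gives a reaction energy of -38.2 kcal/mol at B3LYP/def2-SVP and of -43.1 kcal/mol at B3LYP-D3(BJ)/def2-SVP; that is a shift of -4.9 kcal/mol.

For this class (71 counted steps), the median shift is -6.8 kcal/mol, with eight of ten between -7.9 kcal/mol and -5.3 kcal/mol; this step is among those counted and lies over that span.

For a further step in this class, its reaction energy at B3LYP/def2-SVP less 6.8 kcal/mol stands for the one at B3LYP-D3(BJ)/def2-SVP, give or take 1.5 kcal/mol, that span's farthest reach from its median; it is the shift's spread that the margin measures: how near either level comes to the true value is another matter.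

On this step: -38.2 kcal/mol less 6.8 kcal/mol gives -45.0 kcal/mol, where B3LYP-D3(BJ)/def2-SVP gives -43.1 kcal/mol, 1.9 kcal/mol away, outside the margin.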